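How high is the barrier in `c1n(c([nH]c(=O)c1C)=O)[C@H]1C[C@H](O)[C@H](O1)C[N:4](CCC[CH2:1][Br:7])CCNC(=O)C>>C1CC[CH2:1][N+:4]1(C[C@@H]1[C@@H](O)C[C@@H](O1)n1c(=O)[nH]c(c(C)c1)=O)CCNC(=O)C.[Br-:7]`, and how long are the two changing bonds at the saddle point?

Let us begin with what the forecaster could see: the structures and the bonds that change, with N4-C1 forming and C1-Br7 breaking. It could see no number of the calculation. In the reactant, N4 carries a chain of four carbons, and the terminal carbon C1 bears Br7. The product holds a five-membered ring around a positively charged nitrogen, next to bromide. In kind, the step is a displacement of bromide by an amine of the same chain, which closes a ring.

Take the forecaster's reasoning next. The forecaster reasoned that this step creates charge. It expected such a step to be costly in the gas phase, with the developing charges unsupported. It thought the transition state would be late and charge-separated, with the carbon-bromine cleavage and the nitrogen-carbon bonding advanced. The forecaster reasoned that several features would lower the barrier. The four-carbon tether should bring the lone pair of N4 close to C1. Closing a five-membered ring should cost little. N4 should be a good donor, and bromide should be a good leaving group with a weak bond to carbon. The amide hydrogen or the sugar hydroxyl might help the departing bromide, and the opposite charges should stay close as an ion pair. The forecaster concluded with one value for the barrier and one length for each changing bond.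

Now the calculation. OrbMol v2 (a neural network potential) gave geometries and energies. Counting starts at the reactant-side minimum, with gas-phase free energy (low modes treated after Grimme, at 298 K and 1 atm). For the step as drawn, the computation gives a barrier of 28.6 kcal/mol. The blind forecast of 21.0 kcal/mol for the barrier proved 7.6 kcal/mol too low. Beside that stands a 2.8 kcal/mol reaction energy, from one end of the path to the other, with the products together as an ion pair. The barrier is that of one starting conformer.

Now the geometry, beginning with the two bonds in the pictures on either side. The reactant has C1-Br7 of length 1.96 Å in the path's first minimum, and the product has N4-C1 at 1.52 Å at the path's end. GFN2-xTB gave the Wiberg bond orders. The transition state carries N4-C1 with a bond order of 0.35 in the transition state, beside C1-Br7 with a bond order of 0.51. The lengths of the same structure come next, beginning with the breaking bond. The optimised saddle point shows C1-Br7 measuring 2.56 Å in the transition state. The guess of 2.60 Å for C1-Br7 lay 0.04 Å too long. For the forming bond, the same structure gives an N4-C1 distance of 2.04 Å at the transition state. The guess of 2.10 Å for N4-C1 was 0.06 Å too long. The potential was built to copy ωB97M-V with def2-TZVPD. The reaction energy is uphill only because nothing solvates the ions in the gas phase: in a polar solvent such a ring closure runs downhill, to the ammonium salt.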